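`O=C(C1CC1)[CH:10]=[CH2:8].C1CC1[C:9](=[O:4])[O:2][OH:6]>>O=C(C1CC1)[C@@H:10]1[CH2:8][O:6]1.C1CC1[C:9]([OH:4])=[O:2]`

`CC(C)C(=O)[CH:10]=[CH2:8].C1CC1[C:9](=[O:4])[O:2][OH:6]>>CC(C)C(=O)[C@H:10]1[CH2:8][O:6]1.C1CC1[C:9]([OH:4])=[O:2]`

Each of the two reactions drawn here, read from left to right, is an epoxidation of an alkene by a peracid (the Prilezhaev reaction).

Both reactions use one and the same oxidant, a peracid whose carbonyl carbon C9 carries a cyclopropane ring and is double-bonded to O4, while a single bond joins C9 to O2, O2 is bonded to O6, and O6 bears H6. Each alkene partner is a ketone with a terminal double bond, C8-C10: C8 is the methylene end, and C10 is bonded to the carbonyl carbon. In both reactions O6 passes to the alkene: C8-O6 forms and C10-O6 forms, closing an epoxide on C8 and C10, and C8-C10 drops to a single bond. On the peracid, O6-O2 breaks and O6-H6 breaks, H6-O4 forms, O2-C9 rises to a double bond and C9-O4 drops to a single bond. The one group changed is the second substituent on the ketone carbonyl carbon: a three-membered carbon ring in the cyclopropyl member, and a carbon bearing two methyl groups in the isopropyl member. That group stands on no reacting atom and next to none: the carbonyl carbon lies between it and C10. Each member yields an epoxy ketone bearing its own group, and cyclopropanecarboxylic acid.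

Both members' barriers are counted from the separated molecules; a gap is called only where it is larger than 1.0 kcal/mol; each structure is the one optimised in the gas phase, and the solvent model is laid on it by a single point; the barriers are told in electronic energy, all of them at B3LYP-D3(BJ)/def2-SVP.

The cyclopropyl member's barrier stands at 16.6 kcal/mol and the isopropyl member's at 13.2 kcal/mol in the gas phase; between the two lies a gap of 3.4 kcal/mol, the isopropyl member being the lower.

In a conductor-like polarizable continuum model of toluene one finds a barrier of 15.9 kcal/mol for the cyclopropyl member and of 13.1 kcal/mol for the isopropyl member; between the two lies a gap of 2.8 kcal/mol, the isopropyl member being the lower.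

With the change of medium the cyclopropyl member's barrier moves by -0.7 kcal/mol and the isopropyl member's by -0.1 kcal/mol; the isopropyl member's barrier less the cyclopropyl member's makes a gap of -3.4 kcal/mol before the change and of -2.8 kcal/mol after, a move of 0.6 kcal/mol.

For the 549 pairs counted in this class, which 402 reactions make up, the median size of a barrier's move is 0.8 kcal/mol, that of a gap's move 0.3 kcal/mol; 0.7 kcal/mol or less holds for eight of ten gaps; counted over the 388 pairs whose gap is called in the gas phase: the same order in the conductor-like model of toluene in 357, the other order in none, too close to call in 31; this pair is one of those counted.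

Should a further pair of this class come up, carry the gap over from the gas phase to the conductor-like model of toluene unchanged and allow 0.7 kcal/mol, which covers eight cases of ten; a single barrier is another matter: its median move, 0.8 kcal/mol, is at least twice the gap's, 0.3 kcal/mol; these numbers are on the change of medium alone, not on how true the continuum model is.

Here the gap moves by 0.6 kcal/mol and so lies within the 0.7 kcal/mol that eight of ten keep; the isopropyl member has the lower barrier in the gas phase and in the conductor-like model of toluene alike: the order holds.

How often such an estimate holds was counted on some computed cases of the class; for further cases it may hold less often.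

B3LYP-D3(BJ)/def2-SVP puts the gas-phase barriers too low. On the same geometries ωB97M-V/def2-TZVP gives gas-phase barriers of 28.7 kcal/mol for the cyclopropyl member and 26.2 kcal/mol for the isopropyl member, though it may overshoot there.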